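`C/[C:5](N)=[N:6]\[CH:8]1C[CH:4]1C`

What happens to the atoms of this step, and what does its barrier come to?

The ring in which the bonds change holds four atoms at the saddle point, C5, N6, C4 and C8, and the step as drawn is `C/[C:5](N)=[N:6]\[CH:8]1C[CH:4]1C>>C[C:5]1(N)[N:6]2[CH:8]1C[CH:4]2C`. The class of this step gathers steps that start from one molecule, drawn from a public data set and recomputed at one level, in each of which, as here, a carbon-carbon bond forms, a carbon-nitrogen bond forms, a carbon-carbon bond breaks and a carbon-nitrogen double bond becomes a single bond. The sorting looks at the changing bonds and at which of them share an atom, at nothing beyond in the molecule; the members hold up to 10 non-hydrogen atoms.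

The reactant is an amidine. C5 carries a methyl group and an amino group and is double-bonded to N6. N6 bears no hydrogen, and its other bond goes to C8, a member of a three-membered carbon ring. That ring consists of C8, C4 and one methylene carbon. C8 carries one hydrogen, and C4 carries one hydrogen and a methyl group.

Four bonds change. C8-C4 breaks, which opens the three-membered carbon ring. C8-C5 forms, C4-N6 forms, and C5-N6 drops to a single bond.

The product holds two new rings that share N6 and C8: a three-membered ring of C5, N6 and C8, and a four-membered ring of N6, C8, C4 and the methylene carbon. N6 now bears three carbons, and C5 is a saturated carbon with its methyl and amino groups.

In this class one molecule passes through the saddle point; its barriers here are measured from the minimum at the reactant end of the path, at B3LYP-D3(BJ)/def2-SVP, gas phase, on that level's own geometries and harmonic frequencies. Zero-point energy is what a molecule's vibrations keep at absolute zero; a barrier takes in its change from starting point to saddle point. For this step the calculation gives 87.2 kcal/mol in electronic energy and 85.4 kcal/mol with zero-point energy: its correction is -1.8 kcal/mol. Four in five of 99 counted steps of the class show a correction from -3.3 kcal/mol to -1.5 kcal/mol, median -2.4 kcal/mol; this step's correction lies inside that range. On a further step of the class take 2.4 kcal/mol off the electronic barrier and keep a margin of 0.9 kcal/mol: that held in at least four of five counted steps. On this step the rule predicts 84.8 kcal/mol, the calculation finds 85.4 kcal/mol, 0.6 kcal/mol away, inside the margin.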